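We begin with what sits on the reacting atoms in `C([C@H](C(C)C)NC(Cn1ccc[c:3]([O-:4])c1=O)=O)(=O)OCc1ccccc1.C[CH2:1][Br:2]>>[O:4]([c:3]1cccn(CC(N[C@H](C(=O)OCc2ccccc2)C(C)C)=O)c1=O)[CH2:1]C.[Br-:2]`. On the left, O4 carries the negative charge and sits on C3, a ring carbon with the ring carbonyl carbon as its neighbour. The other partner has C1, a methylene carbon that bears Br2 and a methyl group. On the right, O4 and C1 are bonded, and bromide is the second product. Between the two sides, O4-C1 forms and C1-Br2 breaks. The change drawn is an SN2 attack on an alkyl halide by an aryloxide.

We ask two things. How high is the saddle point between these two sides? And how many numbers can we honestly call its barrier? We take the kinds of energy in turn, beginning with the bare electronic energy. As a convention for the board, gas-phase electronic energy is meant, counted from the separated molecules, except where stated. Energies and structures were computed with a neural network potential named OrbMol v2. The calculation gives the step a barrier of 6.1 kcal/mol, in electronic energy, above the separated molecules. The path was traced from one initial conformer.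

Now we keep the same saddle point and turn to free energy. In the treatment of low modes after Grimme, each vibration's entropy lies between that of a harmonic oscillator and that of a free rotor, the softer the vibration the closer to the rotor, while zero-point energy and enthalpy stay harmonic. On the scale of free energy (1 atm, 298 K, Grimme's treatment of low modes), the barrier counted from the isolated molecules is 12.4 kcal/mol higher than in electronic energy. In that kind of energy, the step has a barrier of 18.5 kcal/mol, in free energy, above the separated molecules.

Then the count itself: for two partners, where do we put the zero? The isolated molecules are one choice, and the two partners held as one bound pair are the other. The electronic barrier is 12.9 kcal/mol higher from the partners' complex than from the isolated molecules. Back in electronic energy, the step has a barrier of 19.0 kcal/mol, in electronic energy, above the complex of both partners. Read as a free energy, the same saddle point carries a barrier of 18.4 kcal/mol, in free energy, above the complex of both partners. The potential mimics ωB97M-V with def2-TZVPD.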